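How does the azide group on this ring go over to the product, and how high is the barrier on the way?

Let us begin at the reactant end of the path, the left side of `CCOc1cc(C)[c:9]([N:6]=[N+:1]=[N-:7])[n:8]c1>>CCOc1cc(C)[c:9]2[n:8](c1)[n:7][n:1][n:6]2`. The ring on that side has six members, five carbons and one nitrogen, and that nitrogen is N8. C9 stands next to N8 and carries a chain of three nitrogens: N6 is bonded to C9, N1 sits in the middle, and N7 is the free end. N1 bears a formal plus charge and N7 a formal minus charge. The ring carbon on the other side of C9 holds a methyl group, and the carbon opposite C9 holds an ethoxy group. N8 and N7 share no bond on this side; they are linked through N1, N6 and C9.

Now read the right side. The ethoxy and methyl groups stand where they stood, and the drawing has no formal charges left. A second ring with five members is fused to the first. N8-N7 forms, and N8 is now bonded to three atoms: C9, N7 and a ring carbon. The step drawn here, read from left to right, is an azide-tetrazole ring closure.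

Two conventions come with the walk along the path. What follows is electronic energy at B3LYP-D3(BJ)/def2-SVP in the gas phase, with each barrier counted from the minimum at the reactant end of the path, wherever nothing else is named. Likewise, bond orders are Wiberg bond orders in the IAO basis.

The atoms to keep your eye on are N8 and N7. Where does the transition state lie? The transition state comes at 47% of the stretch of the path in which the bonds change. At that point, look at N8-N7: 47% of the way along the stretch of the path in which the bonds change, the electronic energy at B3LYP-D3(BJ)/def2-SVP in the gas phase lies 20.1 kcal/mol above the minimum at the reactant end of the path; N8-N7 measures 1.99 Å (bond order 0.45). The climb to this saddle point comes out as a barrier of 20.1 kcal/mol at B3LYP-D3(BJ)/def2-SVP in the gas phase, in electronic energy, above the minimum at the reactant end of the path. Beside it stands a barrier of 19.6 kcal/mol at ωB97M-V/def2-TZVP//B3LYP-D3(BJ)/def2-SVP in the gas phase, in electronic energy, above the minimum at the reactant end of the path.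

How far has the bond change come at the transition state? Judged by how far the bond change has come at the transition state, 36% (under 40% early, over 60% late), the transition state is early; the per cent of the stretch says where it lies on the way, which is another measure. At what point does N8-N7 reach half of its change? N8-N7 reaches half of its change at 60% of the stretch of the path in which the bonds change. The path runs in one stage.

Now turn to N8-N7 again, at a point beyond the saddle: 98% of the way along the stretch of the path in which the bonds change, the electronic energy at B3LYP-D3(BJ)/def2-SVP in the gas phase lies 4.5 kcal/mol above the minimum at the reactant end of the path; N8-N7 measures 1.42 Å (bond order 1.12). From the point at 98% of that stretch the energy has 4.6 kcal/mol yet to fall to the minimum at the product end of the path. The calculation finds a reaction energy of -0.1 kcal/mol at B3LYP-D3(BJ)/def2-SVP in the gas phase, in electronic energy, between the minima at the two ends of the path.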